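`C1C[N+:8]([O-:6])=[CH:9]C1.C/[CH:2]=[CH:1]/C(F)(F)F`

Two bonds have to be made in this step, C9-C1 and O6-C2: `C1C[N+:8]([O-:6])=[CH:9]C1.C/[CH:2]=[CH:1]/C(F)(F)F>>C[C@H:2]1[O:6][N:8]2CCC[C@@H:9]2[C@@H:1]1C(F)(F)F`. C9-N8 drops to a single bond, and C1-C2 drops to a single bond. The trifluoromethyl group stands on C1, the methyl group stands on C2, and the product carries a new five-membered ring of C1, C2, O6, N8 and C9.

As drawn, from left to right, this step is a 1,3-dipolar cycloaddition of a nitrone to an alkene. The calculation locates an exo transition state, in which the reacting atoms form a ring of five atoms. Endo and exo go by the alkene's methyl group here, and not by its trifluoromethyl group.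

How high is the barrier of this step, from which starting point is it counted, and how much does its value depend on the level and the medium? Here the level is ωB97M-V/def2-TZVP//B3LYP-D3(BJ)/def2-SVP in the gas phase, energies are told in electronic energy and a barrier is measured from the separated molecules, save where something else is named. On that footing the step has a barrier that comes to 8.2 kcal/mol in electronic energy above the separated molecules at ωB97M-V/def2-TZVP//B3LYP-D3(BJ)/def2-SVP in the gas phase.

From where else can the count begin? The two partners also form a complex, the minimum at the reactant end of the path. The step also carries a barrier that comes to 16.8 kcal/mol in electronic energy above the complex of the two partners at ωB97M-V/def2-TZVP//B3LYP-D3(BJ)/def2-SVP in the gas phase.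

How far apart do the two starting points lie? Counted from the complex of the two partners the barrier in electronic energy at B3LYP-D3(BJ)/def2-SVP in the gas phase is 11.9 kcal/mol higher than counted from the separated molecules. One caution: in a basis of this size each partner borrows the other's basis functions once the two are close, which lowers the complex and the transition state by a few kcal/mol against the separated molecules (basis-set superposition).

What becomes of the count from the separated molecules when the geometries stay and the level changes? On the geometries optimised at B3LYP-D3(BJ)/def2-SVP, the saddle point's and those of the minima on both sides, the barrier in electronic energy above the separated molecules in the gas phase comes to 2.2 kcal/mol at B3LYP-D3(BJ)/def2-SVP, 6.3 kcal/mol at M06-2X/6-311+G(d,p), 2.9 kcal/mol at M06-2X/6-31G(d), 9.4 kcal/mol at M06-2X/def2-TZVP and 8.2 kcal/mol at ωB97M-V/def2-TZVP.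

How does each of the other levels compare with the level of the geometries? Set against B3LYP-D3(BJ)/def2-SVP, M06-2X/6-31G(d)//B3LYP-D3(BJ)/def2-SVP moves the barrier, counted from the separated molecules, by 0.7 kcal/mol: the two values count as about the same; both barriers are in electronic energy in the gas phase. Next, set against B3LYP-D3(BJ)/def2-SVP, M06-2X/6-311+G(d,p)//B3LYP-D3(BJ)/def2-SVP raises the barrier, counted from the separated molecules, by 4.1 kcal/mol; both barriers are in electronic energy in the gas phase. Finally, set against B3LYP-D3(BJ)/def2-SVP, M06-2X/def2-TZVP//B3LYP-D3(BJ)/def2-SVP raises the barrier, counted from the separated molecules, by 7.2 kcal/mol; both barriers are in electronic energy in the gas phase.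

And what does a continuum medium do to the same count? Two models stand for each of two solvents. Going from the gas phase to a conductor-like polarizable continuum model of toluene at B3LYP-D3(BJ)/def2-SVP, in electronic energy, raises the barrier, counted from the separated molecules, by 2.5 kcal/mol, and going from the gas phase to the SMD (solvation model based on density) continuum model of toluene at B3LYP-D3(BJ)/def2-SVP, in electronic energy, raises the barrier, counted from the separated molecules, by 2.9 kcal/mol. Likewise, going from the gas phase to a conductor-like polarizable continuum model of acetonitrile at B3LYP-D3(BJ)/def2-SVP, in electronic energy, raises the barrier, counted from the separated molecules, by 4.6 kcal/mol, and going from the gas phase to the SMD (solvation model based on density) continuum model of acetonitrile at B3LYP-D3(BJ)/def2-SVP, in electronic energy, raises the barrier, counted from the separated molecules, by 4.2 kcal/mol.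

Where does the step lead, once both new bonds stand? The step has a reaction energy that comes to -24.7 kcal/mol in electronic energy between the minima at the two ends of the path at ωB97M-V/def2-TZVP//B3LYP-D3(BJ)/def2-SVP in the gas phase. The step shows a reaction energy that comes to -18.0 kcal/mol in electronic energy between the minima at the two ends of the path at B3LYP-D3(BJ)/def2-SVP in the gas phase.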